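An ethyl group sits on a reacting carbon of each ketene in `CC[CH:1]=[C:6]=O.CC[C:9](C)=[C:2]=O>>CC[C@@H:1]1[C:6](=O)[C@:9](C)(CC)[C:2]1=O`: on C1 in one molecule and on C9 in the other. The step drawn here, read from left to right, is a [2+2] cycloaddition of two ketenes to a cyclobutane-1,3-dione.

What does each molecule carry at its reacting atoms? In `CC[CH:1]=[C:6]=O`, C1 bears the ethyl group and one hydrogen, and a double bond joins it to C6. C6 holds a double bond to oxygen and carries no substituent. In `CC[C:9](C)=[C:2]=O`, C9 bears an ethyl group and a methyl group and has no hydrogen. A double bond joins C9 to C2, and C2 holds a double bond to oxygen and carries no substituent. The molecule with hydrogen on C1 is thus the monosubstituted ketene, and the one with two alkyl groups on C9 is the disubstituted ketene.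

Which bonds change? Two bonds form, each between the two molecules. The new bond C1-C2 links the substituted carbon of the monosubstituted ketene to the carbonyl carbon of the disubstituted ketene. The new bond C6-C9 links the carbonyl carbon of the monosubstituted ketene to the substituted carbon of the disubstituted ketene. C1-C6 drops to a single bond, and C9-C2 drops to a single bond.

What is new in `CC[C@H:1]1[C:2](=O)[C@@:9](C)(CC)[C:6]1=O`? It has a four-membered ring of carbon atoms, with C1, C6, C9 and C2 in that sequence. C6 and C2 are now ring carbonyl carbons, each still doubly bonded to its oxygen. C1 bears ethyl and hydrogen, C9 bears ethyl and methyl, and both are drawn as stereocentres.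

On geometries from B3LYP-D3(BJ)/def2-SVP throughout: electronic energies in the gas phase, with barriers from the separated molecules. This step's barrier is 24.3 kcal/mol at B3LYP/def2-SVP and 16.5 kcal/mol at B3LYP-D3(BJ)/def2-SVP: it moves by -7.8 kcal/mol. For that change the class's median is -6.1 kcal/mol over 99 steps computed alike; eight of ten lie between -8.0 kcal/mol and -4.8 kcal/mol; this step lies inside that span. A next step of this class computed alike: its barrier at B3LYP/def2-SVP plus the class's median, give or take 1.9 kcal/mol, is what to expect at B3LYP-D3(BJ)/def2-SVP: it held in eight of ten or more of these steps. Held against this step: the sum, 18.2 kcal/mol, lies 1.7 kcal/mol from the barrier at B3LYP-D3(BJ)/def2-SVP, 16.5 kcal/mol: inside the allowance.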